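`COC(=O)[C:7]1=[C:8](c2ccco2)[C@@H:9]2O[C@H:6]1[CH:5]=[CH:4]2`

C7 carries the ester group and is double-bonded to C8, which carries a furan ring through that ring's carbon next to oxygen. C9 and C6, each bearing one hydrogen, are the two bridgehead carbons. Both are bonded to the bridging oxygen, and C4 and C5, joined by a double bond, link them on the other side. C8 is bonded to C9, and C7 is bonded to C6.

What happens to this bicycle? The step as drawn is `COC(=O)[C:7]1=[C:8](c2ccco2)[C@@H:9]2O[C@H:6]1[CH:5]=[CH:4]2>>COC(=O)[C:7]#[C:8]c1ccco1.o1[cH:9][cH:4][cH:5][cH:6]1`. C9-C8 and C6-C7 break. On the right, C7 and C8 stand in a triple bond, and C9, C4, C5, C6 and the oxygen form a furan ring. The step drawn here, read from left to right, is a retro-Diels-Alder loss of an alkyne from a 7-oxanorbornadiene to a furan.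

What should this cost? The forecaster reasoned that the bicycle had sacrificed the aromatic stabilisation of furan, so that taking it apart should cost little. The forecaster reasoned that the two single bonds lost would outweigh the two extra pi bonds plus the recovered stabilisation, and that the fragmentation would stay uphill in electronic energy. For the barrier the forecaster reasoned that adducts of furan would come apart under fairly mild heating, and that the conjugating ester and furyl groups would ease the climb further.

How high is the climb? What follows is electronic energy at ωB97M-V/def2-TZVP on geometries from B3LYP-D3(BJ)/def2-SVP in the gas phase wherever nothing else is named, with each barrier counted from the reactant at its lowest located minimum. For the saddle point the calculation gives a 42.0 kcal/mol barrier in electronic energy above the reactant at its lowest located minimum at ωB97M-V/def2-TZVP//B3LYP-D3(BJ)/def2-SVP in the gas phase. The blind forecast of 29.0 kcal/mol for the barrier in electronic energy above the reactant at its lowest located minimum at ωB97M-V/def2-TZVP//B3LYP-D3(BJ)/def2-SVP in the gas phase was 13.0 kcal/mol too low.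

What becomes of that figure as other terms enter? Zero-point energy is the energy of vibration that every molecule retains even in its lowest vibrational state. With this term included, the saddle point stands at a 39.5 kcal/mol barrier in electronic energy with zero-point energy above the reactant at its lowest located minimum at ωB97M-V/def2-TZVP//B3LYP-D3(BJ)/def2-SVP in the gas phase. Enthalpy comes next, with a 40.1 kcal/mol barrier in enthalpy above the reactant at its lowest located minimum at ωB97M-V/def2-TZVP//B3LYP-D3(BJ)/def2-SVP in the gas phase. Free energy brings a 38.0 kcal/mol barrier in free energy (harmonic, 1 atm) above the reactant at its lowest located minimum at ωB97M-V/def2-TZVP//B3LYP-D3(BJ)/def2-SVP in the gas phase. A separate handling of the low modes gives a 38.7 kcal/mol barrier in free energy (low modes after Grimme, 1 atm) above the reactant at its lowest located minimum at ωB97M-V/def2-TZVP//B3LYP-D3(BJ)/def2-SVP in the gas phase. The other standard state leaves a 38.0 kcal/mol barrier in free energy (harmonic, 1 M) above the reactant at its lowest located minimum at ωB97M-V/def2-TZVP//B3LYP-D3(BJ)/def2-SVP in the gas phase and a 38.7 kcal/mol barrier in free energy (low modes after Grimme, 1 M) above the reactant at its lowest located minimum at ωB97M-V/def2-TZVP//B3LYP-D3(BJ)/def2-SVP in the gas phase.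

From where is the count taken? So far the zero has been the reactant at its lowest located minimum. The path itself starts from a minimum of its own, which yields a 40.3 kcal/mol barrier in electronic energy above the minimum at the reactant end of the path at ωB97M-V/def2-TZVP//B3LYP-D3(BJ)/def2-SVP in the gas phase.

Where does the step lead? The path has an 18.8 kcal/mol reaction energy in electronic energy between the minima at the two ends of the path at ωB97M-V/def2-TZVP//B3LYP-D3(BJ)/def2-SVP in the gas phase. A second figure is a 15.3 kcal/mol reaction energy in electronic energy between the minima at the two ends of the path at B3LYP-D3(BJ)/def2-SVP in the gas phase. A third is a 24.2 kcal/mol reaction energy in electronic energy between the separate, relaxed molecules of the two sides at ωB97M-V/def2-TZVP//B3LYP-D3(BJ)/def2-SVP in the gas phase. The blind forecast of 7.0 kcal/mol for the reaction energy in electronic energy between the separate, relaxed molecules of the two sides at ωB97M-V/def2-TZVP//B3LYP-D3(BJ)/def2-SVP in the gas phase was 17.2 kcal/mol too low.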